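What does this step do to its atoms, and what should I allow for on the barrier of a next step of the same kind?

Start from the groups on the labelled atoms of the drawn reaction, `c1ccc(O[C@@H:4]2[N:6]=[CH:9][CH2:8]2)cc1>>c1ccc(O/[CH:4]=[N:6]/[CH:9]=[CH2:8])cc1`. As drawn, from left to right, this step is a four-electron ring opening of a 1-azetine.

The reactant holds a four-membered ring made of C4, N6, C9 and C8. C4 is the ring atom that carries a substituent: a phenoxy group, attached through its oxygen. Besides that oxygen, C4 bears one hydrogen and is bonded to N6 and C8, which puts oxygen and nitrogen on the same carbon. C4 is also the one stereocentre drawn in the molecule. N6 carries neither a hydrogen nor a substituent; it has a single bond to C4 and a double bond to C9. C9 bears one hydrogen and is bonded to C8. C8 is the methylene of the ring, with two hydrogens, and it links C9 back to C4. The phenoxy group has no bond on the list of changes. Neither side carries a formal charge, and the two sides are isomers.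

Four bonds change among the ring atoms. C8-C4 breaks, and this opens the ring. N6-C4 rises to a double bond. C9-N6 drops to a single bond. C8-C9 rises to a double bond.

What is new in the product is an open chain with two double bonds, joined through N6. C8 now stands at the end of the chain as a methylene. C4 is no longer a stereocentre, and as drawn the phenoxy oxygen and C9 lie trans across the new double bond.

Counted from the reactant at its lowest located minimum: electronic energies, gas phase, geometries from B3LYP-D3(BJ)/def2-SVP throughout. Between B3LYP-D3(BJ)/def2-SVP and B3LYP-D3(BJ)/def2-TZVP this step's barrier moves by -0.6 kcal/mol: from 24.1 kcal/mol to 23.5 kcal/mol. Among the 328 steps of its class computed alike the median move is -1.3 kcal/mol; between -1.7 kcal/mol and -0.7 kcal/mol lie eight of ten: this step lies over the upper end of that span. Add the class's median to a barrier at B3LYP-D3(BJ)/def2-SVP: in eight of ten or more of these steps the sum lay within 0.6 kcal/mol of the barrier at B3LYP-D3(BJ)/def2-TZVP; on a next step of the class allow for as much. This step's own sum, 22.8 kcal/mol, misses its barrier at B3LYP-D3(BJ)/def2-TZVP by 0.7 kcal/mol: more than the allowance.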